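Notes on this step, for later. The forecaster had the structures of both partners and of the product, the list of bonds that change, the level, the medium and the question asked. It had no number from the calculation: no length, no energy, no charge.

The step drawn here, read from left to right, is an addition of a singlet carbene to an alkyne (a cyclopropene forms).

Partner A is `[Cl:2][C:4][Cl:8]`, which bears Cl2, C4 and Cl8, and partner B is `[CH:9]#[C:7]COC`, which bears C7 and C9.

Reading the drawing: C4 carries Cl2 and Cl8 and nothing else. C7 and C9 are joined by the triple bond. C9 is the terminal carbon with its hydrogen. C7 carries a methylene group, and that group bears the ether oxygen with its methyl group. The product holds a three-membered ring. Two bonds form, C4-C9 and C4-C7, and the drawn link between C7 and C9 ends up as a double bond.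

The forecaster reasoned that the carbene would be electrophilic. The forecaster pictured the empty orbital on C4 reaching toward the pi system and the filled lone pair giving back into the pi antibond. The forecaster thought the empty orbital would lead, and that the carbene would come in tilted. One new bond should then be clearly more advanced than the other at the transition state.

Which bond? The forecaster judged the terminal carbon C9 to be the most open site. The forecaster reasoned that attack at C9 would put the developing positive charge on C7, and that C7 with its methylene group would be the better site for it. The forecaster expected C4-C9 to be the shorter forming bond and C4-C7 the longer one.

For the barrier, the forecaster argued that the cyclopropene ring would be a poor sink and that the linear pi system would be less polarizable. The forecaster thought the ether oxygen would damp the triple bond a little and nudge the barrier up. The forecaster reasoned that part of the entropy cost would already be paid in the complex. The forecaster inferred a figure for the barrier from all this. The forecaster concluded that the transition state would be early, with both forming bonds still long and the alkyne only slightly bent.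

On to the calculation. The optimised saddle point has a single imaginary frequency of 215i cm-1. Start with the bond to the terminal carbon, where the optimised structure has C4-C9 at 2.24 Å at the transition state. The forecast of 2.15 Å for C4-C9 came out 0.09 Å too short, which counts as a hit. The other forming bond comes out with C4-C7 at 2.76 Å. The forecast of 2.45 Å for C4-C7 came out 0.31 Å too short. For scale, the calculation has C4-C9 at 1.45 Å at the product end of the path and C4-C7 at 1.46 Å. For the motion across the saddle point, C4-C9 makes up 79% of the stretching of the two forming bonds in the imaginary mode, and C4-C7 makes up 21% of the stretching of the two forming bonds in the imaginary mode.

How far have the bonds come? By bond order is meant the Wiberg bond order in the IAO basis, by charge the IAO charge, at B3LYP-D3(BJ)/def2-SVP. The saddle point carries a C4-C9 bond order of 0.26 at the transition state and a C4-C7 bond order of 0.18, next to a C9-C7 bond order of 2.62. Partner A keeps a Cl2-C4 bond order of 1.21 and a C4-Cl8 bond order of 1.20. Put as progress, C4-C9 has made 21% of its change in bond order, and C4-C7 has made 14% of its change in bond order. The two forming bonds have made 18% of their change in bond order on average. The blind forecast that the transition state would be early holds: this is an early transition state. The path runs in two stages through a single transition state, with no minimum between them, and along the path C4-C7 lags behind C4-C9.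

Turning to the orbitals of the separate partners, the gap from the HOMO of partner A to the LUMO of partner B at B3LYP-D3(BJ)/def2-SVP, 7.6 eV, is larger than the gap from the HOMO of partner B to the LUMO of partner A at B3LYP-D3(BJ)/def2-SVP, 4.0 eV. At the saddle point partner B has given up 0.14 e of charge at the transition state, and partner A has taken up 0.14 e of charge at the transition state.

Energies now. The level is ωB97M-V/def2-TZVP//B3LYP-D3(BJ)/def2-SVP in the gas phase and the energies are given in free energy (low modes after Grimme, 1 M), unless something else is named; a barrier is counted from the complex of the two partners. Getting the partners into shape has its price: the electronic distortion energy of partner B at B3LYP-D3(BJ)/def2-SVP in the gas phase, 2.0 kcal/mol, is larger than that of partner A, 0.5 kcal/mol. Against that stands an electronic interaction energy of -7.5 kcal/mol between the two distorted partners at the transition state at B3LYP-D3(BJ)/def2-SVP in the gas phase. Over the whole step, the calculation has a -59.5 kcal/mol reaction energy in free energy (low modes after Grimme, 1 M) between the minima at the two ends of the path at ωB97M-V/def2-TZVP//B3LYP-D3(BJ)/def2-SVP in the gas phase.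

Last comes the climb to the saddle point. With the saddle point and the minima on both sides kept as optimised at B3LYP-D3(BJ)/def2-SVP, the barrier in free energy (low modes after Grimme, 1 M) above the complex of the two partners in the gas phase comes to 1.8 kcal/mol at B3LYP-D3(BJ)/def2-SVP, 0.4 kcal/mol at B3LYP-D3(BJ)/6-31G(d), 0.8 kcal/mol at PBE0-D3(BJ)/def2-SVP, 4.7 kcal/mol at ωB97X-D/def2-TZVP and 4.7 kcal/mol at ωB97M-V/def2-TZVP. The blind forecast of 9.0 kcal/mol for the barrier in free energy (low modes after Grimme, 1 M) above the complex of the two partners at ωB97M-V/def2-TZVP//B3LYP-D3(BJ)/def2-SVP in the gas phase came out 4.3 kcal/mol too high.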